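How high is the barrier for this step? I turn to the drawing. The step reads: `[CoH:3]<-1(<-[CH2:2]=[CH:5]1CCC1C(c2c(cccc2)C(C=1C)=O)=O)(<-[C-]#[O+])(<-[P:4](C)(C)C)<-[C-]#[O+]>>[Co:3]([C@H:5]([CH3:2])CCC1C(c2ccccc2C(=O)C=1C)=O)(<-[C-]#[O+])(<-[P:4](C)(C)C)<-[C-]#[O+]`. Co3 holds H3 and the alkene C5-C2 side-on. From C5 a short chain runs to a quinone that carries a methyl group. What else sits on the metal? At the start Co3 carries trimethylphosphine and two carbon monoxide ligands. And what kind of step is this? As drawn, the step is an insertion of an alkene into a cobalt-hydrogen bond that gives the branched alkyl. C2-H3 forms, and Co3-H3 and Co3-C2 pass into an agostic contact. Where do my structures and energies come from? The neural network potential OrbMol v2 gave both geometries and energies; OrbMol v2 aims to copy ωB97M-V/def2-TZVPD, and a small network trained at this level on like steps corrected energies and geometries alike. The complex was treated as a singlet at all three points.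

The forecaster was given the structures, the type of step, the method and a remark on the start, and no number. The forecaster pictured a crowded, electron-saturated trigonal bipyramid, with H3 and P4 in the axial sites and the alkene lying in the equatorial plane with the two carbonyls. It reasoned that the alkene axis lay roughly perpendicular to the bond from Co3 to H3 and had to turn first, at a cost in energy, as the carbonyls accept back-donation and hold the alkene in that plane. It judged that the strong donor P4 opposite H3 made the hydrogen electron-rich and labile, which helped the transfer, while cobalt on the substituted C5 brought the chain toward the phosphine and carbonyls at some steric cost. It set the distant quinone aside, apart from weak dispersion contacts, and expected a modest barrier, as hydrogen migration on cobalt is usually easy. It reasoned that the product, an unsaturated secondary alkyl, lost the donation of the alkene, and that the new carbon-hydrogen bond and partial agostic support from the new methyl group offset most of that loss, leaving the step slightly uphill. From an uphill step it inferred a moderately late saddle point, with the hydrogen still bridging, C2-H3 still well stretched and Co3-H3 only modestly longer than in the starting complex.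

Now I open the calculation. At the start P4 stands opposite H3 on Co3, and at the end it stands beside H3. The alkene starts turned across the bond from Co3 to H3 and has not fully lined up at the saddle point. The angle C5-Co3-H3 is 86° at the transition state. Where does H3 sit on its way across? Co3-H3 reads 1.49 Å at the transition state, against 1.46 Å at the start and 1.76 Å at the end. For Co3-H3 at the saddle the guess came to 1.56 Å, 0.07 Å too long. C2-H3 goes from 1.62 Å in the transition structure to 1.16 Å at the end. On C2-H3 in the transition structure the forecaster gave 1.65 Å, which is 0.03 Å too long. At the saddle point the angle Co3-H3-C2 comes to 85°. At the transition state Co3-C2 is 2.10 Å; it is 2.05 Å at the start and 2.21 Å at the end. At the end H3 and C2 are held by Co3 in an agostic contact that is not drawn. What about the alkene itself? C5-C2 passes from 1.40 Å at the start to 1.41 Å at the saddle and to 1.50 Å at the end. At the transition state Co3-C5 is 2.05 Å, at the end 1.95 Å. And the phosphine? Co3-P4 runs from 2.22 Å at the start to 2.17 Å in the transition state and to 2.20 Å at the end.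

Now the energy. Counting starts at the first minimum, with gas-phase electronic energy. I read a climb of 9.9 kcal/mol to the saddle point. The barrier comes from a single initial conformer. For the barrier the forecast came to 13.0 kcal/mol, 3.1 kcal/mol too high. Is the step uphill overall? The second minimum sits 1.6 kcal/mol above the first. On end minus start the forecaster gave 4.0 kcal/mol, which is 2.4 kcal/mol too high. The end then faces a barrier of 8.3 kcal/mol for the way back. Forms with the ligands rearranged were not computed. No other reactive group of the molecule was examined. The electronic energies hold no zero-point energy, and a hydrogen moves in this step. Which carbon ends on cobalt was set by the drawing and not found by the calculation.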